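Bonds to make in `FC(F)(F)[C:2]([CH:4]=[CH2:9])=[CH2:5].CCC(=O)/[CH:8]=[CH:6]/C>>CCC(=O)[C@H:8]1[CH2:5][C:2](C(F)(F)F)=[CH:4][CH2:9][C@@H:6]1C`: C9-C6 and C5-C8, two new carbon-carbon bonds. Every pair of atoms bonded on the left stays bonded on the right, and the rest of the change sits in the double bonds. C2-C5, C9-C4 and C6-C8 each drop to a single bond. C4-C2 rises to a double bond.

The step drawn here, read from left to right, is a Diels-Alder reaction.

Reading the product: C8, C5, C2, C4, C9 and C6 make a six-membered ring, with the trifluoromethyl group on C2, the propanoyl group on C8 and the methyl group on C6.

Note on geometries, for later: the saddle point and the minima on both sides were optimised at B3LYP-D3(BJ)/def2-SVP, and every other level here is a single point on those geometries. At the saddle point the reacting atoms form a ring of six atoms, and the transition state is exo, with the propanoyl carbonyl group s-cis to the C6-C8 double bond.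

Open questions. How high is the barrier at the level of the geometry, and what does each single point give for it? How large is the reaction energy at each level? Which way does each barrier shift against the level of the geometry, and by how much?

Ground rule for everything below: energies are given in electronic energy at B3LYP-D3(BJ)/def2-SVP in the gas phase and a barrier is counted from the separated molecules, unless something else is named. Starting from the level of the geometry, the calculation gives a 9.9 kcal/mol barrier above the separated molecules, in electronic energy at B3LYP-D3(BJ)/def2-SVP in the gas phase. Across the whole step it has a reaction energy that comes to -46.3 kcal/mol between the separate, relaxed molecules of the two sides, in electronic energy at B3LYP-D3(BJ)/def2-SVP in the gas phase.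

Now the single points, one level at a time. The saddle point of the first one sits at a 14.0 kcal/mol barrier above the separated molecules, in electronic energy at M06-2X/6-311+G(d,p)//B3LYP-D3(BJ)/def2-SVP in the gas phase. The two ends of the step are separated by a reaction energy that comes to -48.1 kcal/mol between the separate, relaxed molecules of the two sides, in electronic energy at M06-2X/6-311+G(d,p)//B3LYP-D3(BJ)/def2-SVP in the gas phase. With B3LYP-D3(BJ)/def2-SVP as the reference, M06-2X/6-311+G(d,p)//B3LYP-D3(BJ)/def2-SVP gives a barrier, counted from the separated molecules, that is 4.1 kcal/mol higher, in electronic energy in the gas phase.

The second single point keeps the functional of the one before and swaps the basis set. For this step the calculation arrives at a 16.0 kcal/mol barrier above the separated molecules, in electronic energy at M06-2X/def2-TZVP//B3LYP-D3(BJ)/def2-SVP in the gas phase. The product side comes with a reaction energy that comes to -45.7 kcal/mol between the separate, relaxed molecules of the two sides, in electronic energy at M06-2X/def2-TZVP//B3LYP-D3(BJ)/def2-SVP in the gas phase. With B3LYP-D3(BJ)/def2-SVP as the reference, M06-2X/def2-TZVP//B3LYP-D3(BJ)/def2-SVP gives a barrier, counted from the separated molecules, that is 6.1 kcal/mol higher, in electronic energy in the gas phase.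

The third keeps that basis set and swaps the functional. Here the step has a 17.1 kcal/mol barrier above the separated molecules, in electronic energy at ωB97X-D/def2-TZVP//B3LYP-D3(BJ)/def2-SVP in the gas phase. On the product side stands a reaction energy that comes to -48.1 kcal/mol between the separate, relaxed molecules of the two sides, in electronic energy at ωB97X-D/def2-TZVP//B3LYP-D3(BJ)/def2-SVP in the gas phase. With B3LYP-D3(BJ)/def2-SVP as the reference, ωB97X-D/def2-TZVP//B3LYP-D3(BJ)/def2-SVP gives a barrier, counted from the separated molecules, that is 7.2 kcal/mol higher, in electronic energy in the gas phase.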